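`FC(F)[CH2:9][OH:5].c1cncc(C[CH:2]=[O:8])c1`

Notes on this one, for later use. Two bonds have to be made, H9-C2 and H5-O8, and two have to be broken, H9-C9 and O5-H5. The step as drawn: `FC(F)[CH2:9][OH:5].c1cncc(C[CH:2]=[O:8])c1>>FC(F)[CH:9]=[O:5].c1cncc(C[CH2:2][OH:8])c1`. The step drawn here, read from left to right, is an uncatalysed transfer of two hydrogens from an alcohol to a carbonyl group.

Reading the left side: in `FC(F)[CH2:9][OH:5]`, C9 carries O5, H9, a further hydrogen and the difluoromethyl group, and O5 carries H5. In `c1cncc(C[CH:2]=[O:8])c1`, C2 carries a hydrogen, has a double bond to O8 and is joined to a methylene group, which links it to a six-membered ring with one nitrogen. On the right side, `c1cncc(C[CH2:2][OH:8])c1` has the former H9 on C2 and the former H5 on O8, and `FC(F)[CH:9]=[O:5]` has C9 joined to O5 by a double bond, with H9 and H5 gone. So H9 has to go from C9 to C2, and H5 from O5 to O8. C9-O5 rises to a double bond and C2-O8 drops to a single bond. The ring, the methylene group and the two fluorines stay as drawn.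

Two conventions to keep straight. On energies, unless something else is named, barriers are counted from the complex of the two partners and given in electronic energy, in the gas phase, at B3LYP-D3(BJ)/def2-SVP. For the bonds, the charges are IAO charges and the bond orders are of Wiberg's kind, in the IAO basis.

Take H9-C2 and H5-O8, the two bonds to form, next to H9-C9 and O5-H5: 4% into the stretch of the path in which the bonds change, the electronic energy at B3LYP-D3(BJ)/def2-SVP in the gas phase stands at 12.2 kcal/mol above the complex of the two partners; H9-C2 is 1.87 Å long (bond order 0.05), H5-O8 is 1.65 Å long (0.10), H9-C9 is 1.10 Å long (0.88), O5-H5 is 0.98 Å long (0.77).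

Where does the transition state lie? The transition state comes at 49% of the stretch of the path in which the bonds change.

What do H9-C2, H5-O8, H9-C9 and O5-H5 look like at that point? 49% into the stretch of the path in which the bonds change, the electronic energy at B3LYP-D3(BJ)/def2-SVP in the gas phase stands at 32.1 kcal/mol above the complex of the two partners; H9-C2 is 1.34 Å long (bond order 0.46), H5-O8 is 1.16 Å long (0.47), H9-C9 is 1.34 Å long (0.46), O5-H5 is 1.22 Å long (0.41).

How high is that saddle point, counted as a barrier? The path carries a barrier that comes to 32.1 kcal/mol above the complex of the two partners, in electronic energy at B3LYP-D3(BJ)/def2-SVP in the gas phase. Beside it stands a barrier that comes to 38.4 kcal/mol above the complex of the two partners, in electronic energy at ωB97M-V/def2-TZVP//B3LYP-D3(BJ)/def2-SVP in the gas phase.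

Do H5-O8 and H9-C2 change together or one after the other? Along the path H5-O8 and H9-C2 change together. The path has a single stage.

Now H9-C9 and O5-H5, the two bonds that break: H9-C9 has made half of its change by 49% of the stretch of the path in which the bonds change, and O5-H5 has made half of its change by 48% of that stretch.

Look again at H9-C2 and H5-O8, with H9-C9 and O5-H5 beside them: 95% into the stretch of the path in which the bonds change, the electronic energy at B3LYP-D3(BJ)/def2-SVP in the gas phase stands at 15.9 kcal/mol above the complex of the two partners; H9-C2 is 1.11 Å long (bond order 0.88), H5-O8 is 0.98 Å long (0.78), H9-C9 is 1.90 Å long (0.06), O5-H5 is 1.67 Å long (0.09).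

At 95% of that stretch the path is not yet at its end: the energy there lies 11.0 kcal/mol above the minimum at the product end of the path. The calculation gives a 4.9 kcal/mol reaction energy between the minima at the two ends of the path, in electronic energy at B3LYP-D3(BJ)/def2-SVP in the gas phase.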